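`C[C:2]#[N+:6][CH-:8]/[C:4](C)=[N:9]/c1cccc(C#N)c1`

A methyl group sits on C2 and another on C4, C8 carries one hydrogen, and N9 carries a phenyl ring with a cyano group in the meta position. The step as drawn is `C[C:2]#[N+:6][CH-:8]/[C:4](C)=[N:9]/c1cccc(C#N)c1>>C[c:2]1[n:6][cH:8][c:4](C)[n:9]1-c1cccc(C#N)c1`. Reading along the reactant, `C[C:2]#[N+:6][CH-:8]/[C:4](C)=[N:9]/c1cccc(C#N)c1`, the atoms run C2, N6, C8, C4, N9: C2 is triply bonded to N6, N6 is singly bonded to C8, C8 is singly bonded to C4, and C4 is doubly bonded to N9. N6 bears a formal positive charge and C8 a formal negative charge, and the molecule as a whole is neutral. The two ends of this chain are C2 and N9. In the product, `C[c:4]1[cH:8][n:6][c:2](C)[n:9]1-c1cccc(C#N)c1`, these two atoms are bonded, so the chain of five atoms has become a five-membered ring, an imidazole, and the structure is drawn without formal charges. The new bond is C2-N9, and it is the one bond that forms. No bond breaks, so reactant and product are isomers. The remaining changes lie inside the chain. C8-C4 rises to a double bond. C4-N9 drops to a single bond. C2-N6, a triple bond as drawn in the reactant, becomes a ring bond of the product. N9 ends with three neighbours, namely C2, C4 and a carbon of the phenyl ring, so the aryl group stands on a ring nitrogen flanked by both methyl-bearing carbons. The cyano group is drawn the same way on both sides of the arrow. What remains is the height of the barrier to this ring closure.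

Energies are electronic, at B3LYP-D3(BJ)/def2-SVP; the barrier is counted from the minimum at the reactant end of the path; each number in a solvent rests on single points at the gas-phase geometries and is set against the gas phase; 0.5 kcal/mol or less counts as about the same. The calculation gives this ring closure a barrier of 1.6 kcal/mol in the gas phase. For acetonitrile, the conductor-like model raises the barrier by 1.0 kcal/mol; SMD raises it by 1.0 kcal/mol. For toluene, the conductor-like model raises the barrier by 0.5 kcal/mol; SMD raises it by 0.5 kcal/mol: both count as about the same as in the gas phase. Between the two solvents in the conductor-like model the barrier differs by 0.5 kcal/mol, which counts as about the same. The charges are IAO charges. The labelled atoms are the five chain atoms as drawn, C2, N6, C8, C4 and N9, and at them C2-N9 forms while C8-C4, C2-N6 and C4-N9 change their bond order. The labelled atoms bear about as much charge, whatever its sign, at the transition state as at the reactant end of the path. Of every 100 steps computed alike whose labelled atoms bear about as much charge, signs aside, at the transition state, acetonitrile in the conductor-like model lowers the barrier in 46, leaves it about the same in 36 and raises it in 18: this step is one of the 18 with the higher barrier; in SMD acetonitrile raises this step's barrier.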